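Exam question: trace the reaction `[BH3-:5][NH3+:8].N#Cc1ccc([C:4](C(F)(F)F)=[O:9])cc1>>[BH2:5][NH2:8].N#Cc1ccc([C@H:4](C(F)(F)F)[OH:9])cc1` from its reactant end to its product end, and state how high the path climbs and how the bonds change along it.

The bonds H8-O9 and H5-C4 form, and the bonds H8-N8 and B5-H5 break. The step drawn here, read from left to right, is a transfer of two hydrogens from an amine borane to a carbonyl group. On the left stands `[BH3-:5][NH3+:8]`, in which B5 and N8 are joined to each other, N8 carries H8 and B5 carries H5; formal charges sit on both B5 and N8 as drawn. Beside it stands `N#Cc1ccc([C:4](=[O:9])C(F)(F)F)cc1`, in which C4 bears the trifluoromethyl group and a six-membered ring that also carries the cyano group, and C4 is double-bonded to O9. On the right, `N#Cc1ccc([C@@H:4]([OH:9])C(F)(F)F)cc1` has the former H5 on C4 and the former H8 on O9, and C4-O9 is a single bond. The partner that gave up both hydrogens is left as `[BH2:5][NH2:8]`, with B5 still joined to N8. H5 travels from B5 to C4, and H8 travels from N8 to O9.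

Bond orders are Wiberg bond orders in the IAO basis. Unless something else is named, an energy here is an electronic energy at B3LYP-D3(BJ)/def2-SVP in the gas phase, and a barrier is counted from the complex of the two partners. H8 and H5 are the atoms to watch on the path, and at 1% of the stretch of the path in which the bonds change the electronic energy at B3LYP-D3(BJ)/def2-SVP in the gas phase is 3.2 kcal/mol above the complex of the two partners, with H8-O9 at 1.79 Å (bond order 0.07), H5-C4 at 2.06 Å (0.06), H8-N8 at 1.03 Å (0.83), B5-H5 at 1.23 Å (0.88).

Where along the way do H8 and H5 pass the transition state? The transition state lies at 43% of the stretch of the path in which the bonds change. The passage of H8 and H5 costs a barrier in electronic energy above the complex of the two partners at B3LYP-D3(BJ)/def2-SVP in the gas phase that comes to 6.2 kcal/mol. For the same passage of H8 and H5, a second computed value is a barrier in electronic energy above the complex of the two partners at ωB97M-V/def2-TZVP//B3LYP-D3(BJ)/def2-SVP in the gas phase that comes to 9.5 kcal/mol. How far have the bonds around H8 and H5 changed at that saddle point? The four forming and breaking bonds have made 33% of their change in bond order at the transition state, on average: by that measure (under 40% early, over 60% late) it is early; where it lies on the way, in per cent of the stretch, is another measure. Which has come further there, B5-H5 or H8-N8? B5-H5 is further along than H8-N8 at the transition state. And H5-C4 against H8-O9? H5-C4 is further along than H8-O9 at the transition state.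

The path runs in one stage. Do H8-O9 and H8-N8 change together or one after the other? Along the path H8-O9 and H8-N8 change together. For H8, H8-O9 is half changed at 53% of the stretch of the path in which the bonds change, and H8-N8 is half changed at 53% of that stretch. For H5, B5-H5 is half changed at 46% of that stretch, and H5-C4 is half changed at 47% of that stretch.

H8 and H5 are again the atoms to watch, and at 50% of the stretch of the path in which the bonds change the electronic energy at B3LYP-D3(BJ)/def2-SVP in the gas phase is 5.0 kcal/mol above the complex of the two partners, with H8-O9 at 1.31 Å (bond order 0.36), H5-C4 at 1.28 Å (0.54), H8-N8 at 1.21 Å (0.53), B5-H5 at 1.45 Å (0.37).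

At 50% of that stretch the path is not yet at its end: the energy there lies 27.2 kcal/mol above the minimum at the product end of the path. The step has a reaction energy of -22.2 kcal/mol in electronic energy between the minima at the two ends of the path at B3LYP-D3(BJ)/def2-SVP in the gas phase.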